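`Clc1ccccc1[C:1]#[N+:4][O-:5].C[C:2](F)=[CH2:6]>>C[C@:2]1(F)[O:5][N:4]=[C:1](c2ccccc2Cl)[CH2:6]1`

`Fc1ccc([C:1]#[N+:4][O-:5])cc1.C[C:2](F)=[CH2:6]>>C[C@:2]1(F)[O:5][N:4]=[C:1](c2ccc(F)cc2)[CH2:6]1`

Taken from left to right as drawn, the one reaction is a 1,3-dipolar cycloaddition of a nitrile oxide to an alkene and so is the other.

The 2-chlorophenyl member and the 4-fluorophenyl member have the same alkene on the left-hand side: C2 bears a methyl group and a fluorine and is doubly bonded to the methylene carbon C6. Beside it in each stands an aryl nitrile oxide with the chain C1, N4, O5, triply bonded from C1 to N4, with a positive formal charge on N4 and a negative one on O5. The right-hand side of each reaction is one molecule, a five-membered ring running O5, N4, C1, C6, C2, with no formal charges. This ring has two new bonds that the left-hand side lacks, C1-C6 and O5-C2. C6-C2 drops to a single bond, and C1-N4 is a double bond on the right-hand side. The one group that differs is the aryl group on C1, an atom whose bonds change, and it stands there on each side. In the 2-chlorophenyl member, chlorine sits on the ring carbon next to the one bonded to C1. In the 4-fluorophenyl member, fluorine sits on the ring carbon across the aryl ring from that one. Neither of these two halogens is bonded to an atom whose bonds change.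

The level B3LYP-D3(BJ)/def2-SVP and the gas phase are common to the four reaction energies; either member's reaction energy is a difference between the separate, relaxed molecules of the two sides: right-hand side less left-hand side; reaction energies are ranked with their signs, the more negative being the lower, and not ranked at 1.0 kcal/mol or less apart; the four numbers rest on the structures optimised at B3LYP-D3(BJ)/def2-SVP, on which the harmonic frequencies are computed at the same level; the conditions behind a free energy are an ideal gas at 1 atm for each molecule, and 298.15 K; where two molecules become one, the free motion of two is traded for vibration in one, and the entropy so lost puts the reaction energy in free energy above the electronic one.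

Taken in electronic energy, the reaction energy is -49.5 kcal/mol in the 2-chlorophenyl member's case and -51.0 kcal/mol in the 4-fluorophenyl member's; the 4-fluorophenyl member's reaction energy is the lower of the two, by 1.5 kcal/mol.

In free energy, -31.7 kcal/mol is computed as the reaction energy of the 2-chlorophenyl member, -33.8 kcal/mol as that of the 4-fluorophenyl member; the 4-fluorophenyl member's reaction energy is the lower of the two, by 2.1 kcal/mol.

The difference, the 4-fluorophenyl member's reaction energy less the 2-chlorophenyl member's, is what a formal exchange would cost or give: the 4-fluorophenyl member's reaction forwards together with the 2-chlorophenyl member's backwards.

The step from electronic energy to free energy changes the reaction energy of the 2-chlorophenyl member by +17.8 kcal/mol and that of the 4-fluorophenyl member by +17.2 kcal/mol; with its sign, the difference is -1.5 kcal/mol before and -2.1 kcal/mol after the change, 0.6 kcal/mol apart.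

For 865 pairs from 961 reactions of the class, one reaction energy shifts by 17.2 kcal/mol and a pair's difference by 0.5 kcal/mol (median sizes); in eight pairs out of ten the difference changes by 1.0 kcal/mol at most; a lower member is named in electronic energy in 624 pairs; in free energy that member stays lower in 553, gives way in none, and the call is too close in 71; this pair was itself counted.

Given a further pair from this class, carry the difference in electronic energy over unchanged; eight times out of ten the difference in free energy lies within 1.0 kcal/mol of that; of the 624 ranked pairs the ranking survives in 553; the 0.5 kcal/mol of a difference compares with 17.2 kcal/mol for a reaction energy on its own: at least double; agreement between the two settings is counted; the accuracy of the harmonic treatment is a separate matter.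

Held against that rule, this pair's difference changes by 0.6 kcal/mol, within the rule's 1.0 kcal/mol; the 4-fluorophenyl member stays the lower member, in electronic energy and in free energy.

How often such an estimate holds was counted on some computed cases of the class; for further cases it may hold less often.

With the geometries unchanged, a better level, ωB97M-V/def2-TZVP, gives electronic reaction energies of -56.3 kcal/mol for the 2-chlorophenyl member and -58.1 kcal/mol for the 4-fluorophenyl member.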